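`C[C:9](=[CH2:3])[O:5][CH2:4][C:1]#[C:7]c1ncco1`

On the board we mark a ring of six reacting atoms: C3, C9, O5, C4, C1 and C7. We write the whole step out beside it: `C[C:9](=[CH2:3])[O:5][CH2:4][C:1]#[C:7]c1ncco1>>C[C:9]([CH2:3][C:7](c1ncco1)=[C:1]=[CH2:4])=[O:5]`. The step drawn here, read from left to right, is a propargyl Claisen-type [3,3]-sigmatropic rearrangement to an allene.

Let us read the left side slowly. C9 carries a methyl group, is double-bonded to the methylene C3 and is singly bonded to O5. O5 is bonded to the methylene C4, C4 is joined to C1, and C1 is triple-bonded to C7, which carries the oxazole ring. Now the right side. C9 still carries its methyl group and is double-bonded to O5. C3 is a methylene between C9 and C7. C7 keeps the oxazole ring and is double-bonded to C1, and C1 is double-bonded to the methylene C4, which gives the allene.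

So C3-C7 forms and O5-C4 breaks. Around the ring, C9-O5 rises to a double bond, C3-C9 drops to a single bond and C4-C1 rises to a double bond. C1-C7 is drawn triple on the left and double on the right.

We now walk along the path, and we agree on our conventions for the numbers. Unless something else is named, an energy here is an electronic energy at B3LYP-D3(BJ)/def2-SVP in the gas phase and a barrier is counted from the minimum at the reactant end of the path. Bond orders are Wiberg bond orders in the IAO basis and charges are IAO charges.

We keep our eyes on the pair C3 and C7 and on the pair O5 and C4. 1% into the stretch of the path in which the bonds change, the electronic energy at B3LYP-D3(BJ)/def2-SVP in the gas phase stands at 17.4 kcal/mol above the minimum at the reactant end of the path; C3-C7 is 2.57 Å long (bond order 0.06), O5-C4 is 1.44 Å long (0.91).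

How high is the saddle point? The climb comes out as a barrier of 25.1 kcal/mol at B3LYP-D3(BJ)/def2-SVP in the gas phase, in electronic energy, above the minimum at the reactant end of the path. Beside it stands a barrier of 29.1 kcal/mol at ωB97M-V/def2-TZVP//B3LYP-D3(BJ)/def2-SVP in the gas phase, in electronic energy, above the minimum at the reactant end of the path.

Where along the stretch does the transition state lie? 35% of the stretch of the path in which the bonds change lies before the transition state.

How far have the two bonds come there, going by their bond orders? The two forming and breaking bonds have made 30% of their change in bond order at the transition state, on average: by that measure (under 40% early, over 60% late) it is early; where it lies on the way, in per cent of the stretch, is another measure.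

Which of C3-C7 and O5-C4 has come further at that point? C3-C7 is further along than O5-C4 at the transition state.

And do the two bonds change together, or one after the other? Along the path C3-C7 changes before O5-C4.

Where does each of them reach its halfway mark? C3-C7 is half changed at 38% of the stretch of the path in which the bonds change, and O5-C4 is half changed at 60% of that stretch.

The path has a single stage.

We go back once more to C3-C7 and O5-C4. 96% into the stretch of the path in which the bonds change, the electronic energy at B3LYP-D3(BJ)/def2-SVP in the gas phase stands at 7.2 kcal/mol below the minimum at the reactant end of the path; C3-C7 is 1.55 Å long (bond order 0.93), O5-C4 is 2.31 Å long (0.07). The point at 96% of that stretch is not the path's end: its energy stands 21.0 kcal/mol above the minimum at the product end of the path. The step comes with a -28.2 kcal/mol reaction energy at B3LYP-D3(BJ)/def2-SVP in the gas phase, in electronic energy, between the minima at the two ends of the path.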